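`N#CC[N:7]=[N+:8]=[N-:6].CC(=O)[C:1](C)=[CH2:9]>>CC(=O)[C@:1]1(C)[N:7](CC#N)[N:8]=[N:6][CH2:9]1`

`N#CC[N:7]=[N+:8]=[N-:6].C[C:1](C)=[CH2:9]>>C[C:1]1(C)[N:7](CC#N)[N:8]=[N:6][CH2:9]1`

Read from left to right, both reactions drawn here are of one class: each is a 1,3-dipolar cycloaddition of an azide to an alkene.

Same in both: the azide, a chain of N7, N8 and N6 with a cyanomethyl group on N7, and the alkene's C1-C9 double bond, with C9 as a methylene end and one methyl group on C1. The bond changes are shared too. Two bonds form, N7-C1 and N6-C9, and they close the ring. No bond breaks outright: C1-C9 drops to a single bond, and N7-N8 drops to a single bond.

The one changed group is the second substituent on C1. In the acetyl member it's an acetyl group, its carbonyl carbon bonded straight to C1. In the methyl member it's a second methyl group. Either way, the varied group sits directly on C1, an atom that takes on a new bond, and next to C9, the other alkene carbon that takes on a new bond.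

Each product is a five-membered ring of N7, N8, N6, C9 and C1, with N8 doubly bonded to N6 and the cyanomethyl group still on N7. C1 keeps both its substituents. In the acetyl member's product, C1 is a stereocentre; in the methyl member's product, with two methyl groups on C1, it isn't.

A barrier means, for both members, the height above the separated molecules; a gap is called only where it is larger than 1.0 kcal/mol; no structure is optimised anew for either level: the geometries are those of B3LYP-D3(BJ)/def2-SVP; all barriers here are electronic energies in the gas phase.

At B3LYP-D3(BJ)/def2-SVP the barrier is 9.0 kcal/mol for the acetyl member and 12.2 kcal/mol for the methyl member; between the two lies a gap of 3.2 kcal/mol, the acetyl member being the lower.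

At ωB97M-V/def2-TZVP one finds a barrier of 15.9 kcal/mol for the acetyl member and of 18.9 kcal/mol for the methyl member; between the two lies a gap of 3.0 kcal/mol, the acetyl member being the lower.

With the change of level the acetyl member's barrier moves by +6.9 kcal/mol and the methyl member's by +6.7 kcal/mol; the gap between the two, counted as the methyl member's barrier less the acetyl member's, changes from +3.2 kcal/mol to +3.0 kcal/mol, by 0.2 kcal/mol.

Over 490 counted pairs, made of 505 reactions of this class, 6.2 kcal/mol is the median size of a barrier's move and 0.4 kcal/mol that of a gap's; eight of ten gaps move by 0.8 kcal/mol or less; 278 of the pairs have a gap that is called at B3LYP-D3(BJ)/def2-SVP: at ωB97M-V/def2-TZVP the order is kept in 240 of these, turned round in none and too close to call in 38; this pair is one of those counted.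

Should a further pair of this class come up, take the gap at B3LYP-D3(BJ)/def2-SVP as the estimate of the gap at ωB97M-V/def2-TZVP, usually to within 0.8 kcal/mol; a barrier by itself moves by 6.2 kcal/mol in the median, at least twice as far as a gap (0.4 kcal/mol); how true either level is lies outside these numbers.

This pair's gap moves by 0.2 kcal/mol, within the allowance of 0.8 kcal/mol; the pair's order holds: the acetyl member has the lower barrier at B3LYP-D3(BJ)/def2-SVP and at ωB97M-V/def2-TZVP.

How often such an estimate holds was counted on some computed cases of the class; for further cases it may hold less often.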